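`CC(C)/[CH:9]=[S+:6]/[O-:7].C[C:2](C(F)F)=[CH2:5]>>CC(C)[C@@H:9]1[S:6][O:7][CH2:5][C@:2]1(C)C(F)F`

`CC(C)/[CH:9]=[S+:6]/[O-:7].CC[C:2](C)=[CH2:5]>>CC[C@:2]1(C)[C@H:9](C(C)C)[S:6][O:7][CH2:5]1`

The two reactions shown share their class: either one, taken from left to right as drawn, is a 1,3-dipolar cycloaddition of a sulfine (a thiocarbonyl oxide) to an alkene.

The difluoromethyl member and the ethyl member have the same sulfine on the left-hand side, each beside an alkene. In the sulfine, C9 carries an isopropyl group and a hydrogen and is double-bonded to S6; S6 bears a positive formal charge and is singly bonded to O7, which bears a negative one. In the alkene, C2 is double-bonded to the methylene end C5 and carries a methyl group and one further group. The right-hand side of each member is a single neutral molecule with a ring of five atoms, running C9, S6, O7, C5, C2 and back to C9. Two bonds form: C9-C2 and O7-C5. C9-S6 drops to a single bond, and C2-C5 drops to a single bond; the two formal charges are gone. On the right-hand side C9 and C2 each carry four different substituents. The one group that is changed stands on C2, an atom whose bonds change, on both sides of the arrow: in the difluoromethyl member it is a difluoromethyl group, in the ethyl member an ethyl group.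

The four numbers rest on the structures optimised at B3LYP-D3(BJ)/def2-SVP, on which the harmonic frequencies are computed at the same level; a reaction energy is, for both members, the difference between the separate, relaxed molecules of the two sides, left-hand side subtracted from right-hand side; two reaction energies within 1.0 kcal/mol of each other are too close to call; otherwise the more negative one is named as the lower; the four reaction energies are computed at B3LYP-D3(BJ)/def2-SVP for the gas phase; the conditions behind a free energy are an ideal gas at 1 atm for each molecule, and 298.15 K; a product that is one molecule has less free motion than the two reactants had, and only the free energy counts that loss of entropy. Taken in electronic energy, the reaction energy is -42.7 kcal/mol in the difluoromethyl member's case and -39.6 kcal/mol in the ethyl member's, so that the difluoromethyl member lies 3.1 kcal/mol lower. In free energy, -22.9 kcal/mol is computed as the reaction energy of the difluoromethyl member, -20.3 kcal/mol as that of the ethyl member: a difference of 2.6 kcal/mol, and the difluoromethyl member lies lower. The difference, the ethyl member's reaction energy less the difluoromethyl member's, is what a formal exchange would cost or give: the ethyl member's reaction forwards together with the difluoromethyl member's backwards. Between electronic energy and free energy the shifts in reaction energy are +19.8 kcal/mol for the difluoromethyl member, +19.3 kcal/mol for the ethyl member; with its sign, the difference is +3.1 kcal/mol before and +2.6 kcal/mol after the change, 0.5 kcal/mol apart. In this class, where 480 pairs of 376 reactions are counted, this change of the kind of energy shifts a reaction energy by 18.6 kcal/mol and the difference within a pair by 0.5 kcal/mol, median sizes; in eight pairs out of ten the difference changes by at most 1.0 kcal/mol; of 374 pairs with a lower member in electronic energy, that member is still the lower in free energy in 337, the other one in none, and the call is too close in 37; this pair was itself counted. For one more pair from the class, take the difference in free energy to be its value in electronic energy: within 1.0 kcal/mol of that value eight times out of ten; the ranking is kept in 337 of 374 ranked pairs; single reaction energies are shifted at least twice as much, 18.6 kcal/mol against 0.5 kcal/mol in the median; agreement between the two settings is counted; the accuracy of the harmonic treatment is a separate matter. This pair's own difference changes by 0.5 kcal/mol between the two settings, within the rule's 1.0 kcal/mol; and the difluoromethyl member keeps the lower reaction energy from electronic energy to free energy.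

How often such an estimate holds was counted on some computed cases of the class; for further cases it may hold less often.

A basis as small as def2-SVP describes oxidised sulfur poorly. The electronic reaction energies are better taken from ωB97M-V/def2-TZVP, which on the same geometries gives -32.6 kcal/mol for the difluoromethyl member and -31.3 kcal/mol for the ethyl member. In free energy, by the same corrections as above, they become -12.8 kcal/mol for the difluoromethyl member and -12.0 kcal/mol for the ethyl member, so there the two reaction energies are too close to rank.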